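As drawn, the diazo compound `CC[C:1](C)=[N+:5]=[N-:3]` carries an ethyl and a methyl group on C1, which is joined through N5 to the terminal N3. The alkyne `[CH:6]#[C:7]SC` bears a methylthio group on C7 and a single hydrogen on C6. In the product `CC[C@@:1]1(C)[CH:6]=[C:7](SC)[N:3]=[N:5]1` the bonds C1-C6 and N3-C7 are new bonds, and a ring of five atoms results, with C1 bound to four carbon or nitrogen neighbours.

The forecaster reasoned that the diazo carbon would act as the nucleophilic end and would pair with the unsubstituted alkyne carbon. It reasoned that the thioether and the two alkyl groups should bring the frontier orbitals of the partners close, which should make the climb easier. The forecaster thought that bending a linear alkyne and building a quaternary centre would cost energy in return. For the reaction energy the forecaster argued that two pi bonds would be traded for two sigma bonds, and it expected a product ring of limited stability to temper the release.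

The convention comes before any value: barriers are counted from the separated molecules; unless something else is named they are given in electronic energy, in the gas phase, at ωB97M-V/def2-TZVP//B3LYP-D3(BJ)/def2-SVP. For this saddle point the calculation finds a barrier in electronic energy above the separated molecules at ωB97M-V/def2-TZVP//B3LYP-D3(BJ)/def2-SVP in the gas phase that comes to 8.9 kcal/mol. On the height of the climb, the blind forecast of 13.0 kcal/mol for the barrier in electronic energy above the separated molecules at ωB97M-V/def2-TZVP//B3LYP-D3(BJ)/def2-SVP in the gas phase came out 4.1 kcal/mol too high. The energy of the whole step appears as a reaction energy in electronic energy between the separate, relaxed molecules of the two sides at ωB97M-V/def2-TZVP//B3LYP-D3(BJ)/def2-SVP in the gas phase that comes to -60.4 kcal/mol. The blind forecast of -42.0 kcal/mol for the reaction energy in electronic energy between the separate, relaxed molecules of the two sides at ωB97M-V/def2-TZVP//B3LYP-D3(BJ)/def2-SVP in the gas phase came out 18.4 kcal/mol too high.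

The same saddle point can be quoted in other kinds of energy. With the vibrational ground level included, going from electronic energy to electronic energy with zero-point energy at B3LYP-D3(BJ)/def2-SVP in the gas phase moves the barrier, counted from the separated molecules, by 0.8 kcal/mol, which counts as about the same. For the thermal step beyond that, going from electronic energy to enthalpy at B3LYP-D3(BJ)/def2-SVP in the gas phase moves the barrier, counted from the separated molecules, by 0.4 kcal/mol, which counts as about the same. The free energy is a different matter, and the computed value is a barrier in free energy (harmonic, 1 atm) above the separated molecules at ωB97M-V/def2-TZVP//B3LYP-D3(BJ)/def2-SVP in the gas phase that comes to 22.5 kcal/mol. Treating the low modes after Grimme yields a barrier in free energy (low modes after Grimme, 1 atm) above the separated molecules at ωB97M-V/def2-TZVP//B3LYP-D3(BJ)/def2-SVP in the gas phase that comes to 23.0 kcal/mol. The standard state of a free energy fixes the concentration or pressure at which every species is taken, and for dissolved species the usual choice is a concentration of one mole per litre. With that choice the harmonic result is a barrier in free energy (harmonic, 1 M) above the separated molecules at ωB97M-V/def2-TZVP//B3LYP-D3(BJ)/def2-SVP in the gas phase that comes to 20.6 kcal/mol.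

There remains the starting point of the count. The two partners form a complex ahead of the saddle point, and from it one obtains a barrier in electronic energy above the complex of the two partners at ωB97M-V/def2-TZVP//B3LYP-D3(BJ)/def2-SVP in the gas phase that comes to 11.7 kcal/mol. In free energy the corresponding figure is a barrier in free energy (harmonic, 1 atm) above the complex of the two partners at ωB97M-V/def2-TZVP//B3LYP-D3(BJ)/def2-SVP in the gas phase that comes to 15.6 kcal/mol. At the level of the geometries, counted from the complex of the two partners the barrier in electronic energy at B3LYP-D3(BJ)/def2-SVP in the gas phase is 4.3 kcal/mol higher than counted from the separated molecules. The depth of the complex is no sharp number here: in a double-zeta basis close partners borrow each other's basis functions, and that lowers both the complex and the transition state by a few kcal/mol against the separated molecules.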